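`CC[N+:3](=[CH2:9])[O-:5].N#CC[CH:6]=[CH2:2]`

What changes in the ring closure between a nitrone and `[CH2:2]=[CH:6]CC#N` when the ethyl group on N3 is replaced by a (methoxycarbonyl)methyl group?

Let us begin with the drawings. In `[CH2:9]=[N+:3]([O-:5])CC` the nitrogen N3 carries O5, the methylene carbon C9 and an ethyl group. In `[CH2:9]=[N+:3]([O-:5])CC(=O)OC` the first two are unchanged, and the third place holds a (methoxycarbonyl)methyl group. Both groups are joined to N3 through a methylene. The partner is the same in both reactions, with its double bond C6-C2 and a cyanomethyl group on C6. Two bonds form, C9-C6 and O5-C2, and a ring of five atoms closes. C9-N3 and C6-C2 each drop to a single bond. The varied group therefore stands on N3, right next to C9 and O5, the two nitrone atoms that take part in the new bonds.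

From these structures the forecaster reasoned that the group would act indirectly, since N3 is neither of the two bond-forming atoms. The forecaster reasoned that the filled orbital of the nitrone would meet the empty orbital of the alkene. An ethyl group was expected to raise that filled orbital. The forecaster thought the ester-bearing methylene would pull electron density from nitrogen and lower it. The reverse interaction might compensate, but that compensation should be incomplete with a weakly activated alkene. The forecaster expected the ethyl member to have the lower barrier, and it expected a definite gap between the two.

Energies are given in electronic energy at ωB97M-V/def2-TZVP//B3LYP-D3(BJ)/def2-SVP in the gas phase, unless something else is named, and a barrier is counted from the separated molecules. The members are compared by their exo transition states, and the endo ones are left out. On the ordering of the two members, the blind forecast that the ethyl member would have the lower barrier does not hold: the barrier in electronic energy above the separated molecules at ωB97M-V/def2-TZVP//B3LYP-D3(BJ)/def2-SVP in the gas phase for the ethyl member, 13.1 kcal/mol, is higher than that for the (methoxycarbonyl)methyl member, 11.5 kcal/mol. The blind forecast of 1.2 kcal/mol for the gap by which the ethyl member would lie below the other, both barriers taken in electronic energy above the separated molecules at ωB97M-V/def2-TZVP//B3LYP-D3(BJ)/def2-SVP in the gas phase, came out 2.8 kcal/mol too large. Set side by side, the barrier in electronic energy above the separated molecules at ωB97M-V/def2-TZVP//B3LYP-D3(BJ)/def2-SVP in the gas phase of the (methoxycarbonyl)methyl member lies 1.6 kcal/mol below that of the ethyl member.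

Now let us look inside each transition state, taking the two new bonds at the atoms next to N3. The bond orders are of Wiberg's kind, in the IAO basis, at B3LYP-D3(BJ)/def2-SVP. C9-C6 and O5-C2 are about equally far along at the transition state of the ethyl member, and C9-C6 and O5-C2 are about equally far along at the transition state of the (methoxycarbonyl)methyl member. Next we can put the two structures beside each other, bond by bond. The two members are about the same in the C9-C6 distance, the O5-C2 distance, the mean share of their change in bond order that the two forming bonds have made and the synchronicity, all at the transition state. And where on the path do they stand? The transition state is early in both members.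

Where does the step end? The reaction energy in electronic energy between the separate, relaxed molecules of the two sides at ωB97M-V/def2-TZVP//B3LYP-D3(BJ)/def2-SVP in the gas phase for the (methoxycarbonyl)methyl member, -36.6 kcal/mol, is lower than that for the ethyl member, -33.7 kcal/mol.

Finally, the barrier in electronic energy above the separated molecules at B3LYP-D3(BJ)/def2-SVP in the gas phase for the ethyl member, 8.3 kcal/mol, is higher than that for the (methoxycarbonyl)methyl member, 5.6 kcal/mol.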